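Begin at the reactant end of the path, before any bond has started to change, and look at what is drawn: `[BH3-:1][NH3+:7].C[C@@H](c1cccc(C#N)c1)[CH:6]=[O:5]>>[BH2:1][NH2:7].C[C@@H](c1cccc(C#N)c1)[CH2:6][OH:5]`. As drawn, from left to right, this step is a transfer of two hydrogens from an amine borane to a carbonyl group.

What lies on the left of the arrow? You have two molecules. The amine borane, `[BH3-:1][NH3+:7]`, is a boron and a nitrogen joined to each other, with three hydrogens on each, and it is drawn with a formal negative charge on B1 and a formal positive charge on N7. Two of those six hydrogens are named here after the atoms they start on: H1 on B1 and H7 on N7. The second molecule, `C[C@H]([CH:6]=[O:5])c1cccc(C#N)c1`, is an aldehyde. Its carbonyl group is C6 and O5, joined by a double bond.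

What stands on those two atoms? C6 bears one hydrogen of its own, and its third neighbour is a carbon that is a stereocentre. That neighbouring carbon carries a methyl group, a hydrogen and a benzene ring, and the ring has a cyano group meta to the point of attachment. O5 has C6 as its sole neighbour.

Now go across the arrow. Which bonds must change? H7 moves from nitrogen to oxygen: H7-N7 breaks and H7-O5 forms. H1 moves from boron to carbon: B1-H1 breaks and H1-C6 forms. That makes two bonds that form and two that break, all in the same step, and C6-O5 drops to a single bond.

What do you have on the right? The aldehyde has become the primary alcohol `C[C@H]([CH2:6][OH:5])c1cccc(C#N)c1`: C6 now bears two hydrogens, its own and the former H1, and O5 bears the former H7. The stereocentre next to C6 and the cyano group are drawn unchanged. The amine borane has become `[BH2:1][NH2:7]`: B1 and N7 are still bonded, each with two hydrogens, and the formal charges are gone from the drawing.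

Four bonds, then, among four heavy atoms and two hydrogens. How high is the saddle point between these two ends, and how far has each of the four bonds come there?

Energies are electronic, at B3LYP-D3(BJ)/def2-SVP in the gas phase, counted from the complex of the two partners; how far a bond has come means the share made of its change in Wiberg bond order between the path's two ends. The barrier comes to 7.2 kcal/mol, the reaction energy to -19.3 kcal/mol. At the saddle point H7-O5 measures 1.39 Å (bond order 0.28), H1-C6 measures 1.38 Å (bond order 0.43), H7-N7 measures 1.14 Å (bond order 0.61) and B1-H1 measures 1.38 Å (bond order 0.50). 38%: so far, on the mean, the four forming and breaking bonds have come at the saddle point; over 148 steps of the class, computed alike, the median is 38%, and the middle eight tenths run from 34% to 40%: this step lies inside that span. Cut in two at their median reaction energy, -16.1 kcal/mol, these steps part so: the more downhill half has its saddle points at a median of 37%, the other half at 39%: in this class the bonds have come less far at the saddle points of the more downhill steps; this step is of the more downhill half. Its class beside two others computed alike, in the order of their median reaction energies; each gives that median and the median of how far the bonds have come at the saddle points: 176 steps of the kind an epoxidation of an alkene by a peracid (the Prilezhaev reaction): -53.6 kcal/mol, 27%; this step's own class, 148 steps: -16.1 kcal/mol, 38%; 63 steps of the kind a retro-hetero-Diels-Alder loss of sulfur dioxide from a sultine to a diene: +7.4 kcal/mol, 56%. Eight of ten or more of the steps of this step's class keep within 4 points of its median; allow for as much on a next step of the class; less far the more downhill that next step is.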